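`C[C:6]1=[C:9](c2ccncc2)[CH2:4][N:8]=[N:1][CH2:2]1`

Notes on one step, for later use. Bonds to track, by label: C4-N8, C2-N1, C4-C9, C6-C2, N1-N8 and C9-C6, all in `C[C:6]1=[C:9](c2ccncc2)[CH2:4][N:8]=[N:1][CH2:2]1>>C[C:6]([C:9](c1ccncc1)=[CH2:4])=[CH2:2].[N:8]#[N:1]`. The step drawn here, read from left to right, is a retro-Diels-Alder loss of dinitrogen from a 3,6-dihydropyridazine to a diene.

The reactant `CC1=C(c2ccncc2)CN=NC1` is a six-membered ring of four carbons and two adjacent nitrogens, with one carbon-carbon double bond and one nitrogen-nitrogen double bond. With labels it reads `C[C:6]1=[C:9](c2ccncc2)[CH2:4][N:8]=[N:1][CH2:2]1`. Walking round it gives C6, C9, C4, N8, N1, C2 and back to C6. C4-N8 and C2-N1 are the single bonds that tie the two nitrogens to the two methylene carbons of the ring, and both break. Two bonds break, then, and no bond forms between atoms that were unbonded. Everything else is a change of bond order.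

N1 and N8 leave as dinitrogen, `[N:8]#[N:1]`, and N1-N8 rises to a triple bond. On the carbon side, C4-C9 rises to a double bond. C6-C2 rises to a double bond as well. C9-C6 drops to a single bond. What remains is the open chain C2, C6, C9, C4, which is the diene `C=C(C)C(=C)c1ccncc1`, with a double bond at each end of the chain.

Now the groups at the reacting atoms. C6 bears a methyl group, in the reactant and in the diene alike. C9 bears a pyridine ring, joined through the ring carbon opposite the pyridine nitrogen, and it keeps that ring in the diene. C4 and C2 carry two hydrogens each and no substituent, and both end up as methylene ends of the diene. N1 and N8 carry no substituent at all. The carbon next to C4 is C9, so C4-N8 has the pyridine ring one carbon away from C4. The carbon next to C2 is C6, so C2-N1 has the methyl group one carbon away from C2. The two breaking bonds therefore have different neighbours as drawn. No atom in any of the three species has a formal charge.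

How far have C4-N8 and C2-N1 come at the saddle point?

A bond's progress is the share made of its change in Wiberg bond order from end to end of the path; the energies, electronic, in the gas phase, at B3LYP-D3(BJ)/def2-SVP, count from the minimum at the reactant end of the path. The barrier comes to 11.5 kcal/mol, the reaction energy to -30.3 kcal/mol. The saddle point has C4-N8 at 1.79 Å (bond order 0.61) and C2-N1 at 1.90 Å (bond order 0.54). The 274 steps of its class, computed alike, have a median of 38% for how far the two breaking bonds have come at the saddle point, and eight of ten lie between 35% and 41%; here it is 40% on the mean: this step lies at the upper edge of that span, within a point of its end. These steps split at their median reaction energy, -31.5 kcal/mol: the more downhill half has its saddle points at a median of 38%, the other half at 39%: within a point of each other: in this class the two halves do not part; this step is of the less downhill half. Its class beside two others computed alike, in the order of their median reaction energies; each gives that median and the median of how far the bonds have come at the saddle points: this step's own class, 274 steps: -31.5 kcal/mol, 38%; 142 steps of the kind a loss of carbon dioxide from a beta-lactone ([2+2] cycloreversion to an alkene): -14.7 kcal/mol, 59%; 408 steps of the kind a cheletropic loss of sulfur dioxide from a 3-sulfolene to a diene: +1.1 kcal/mol, 54%. In this step's class the bonds have come within 3 points of the class's median in eight of ten or more of the steps: so much to allow for on a next step of the class. B3LYP-D3(BJ)/def2-SVP puts this step's reaction energy too high: on the same geometries ωB97M-V/def2-TZVP gives -35.4 kcal/mol. At ωB97M-V/def2-TZVP the median reaction energy for this step's class would be about -36 kcal/mol in place of -31.5 kcal/mol. At ωB97M-V/def2-TZVP the median reaction energy for the cheletropic loss of sulfur dioxide from a 3-sulfolene to a diene would be about +14 kcal/mol in place of +1.1 kcal/mol.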